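`CCCOc1ccc2n(C(C)=O)[cH:8][c:1](-[c:7]3[c:3](C)n(C(=O)c4ccc(OC)cc4)[nH][c:5]3=[O:2])[c:6]2[cH:4]1` is case A. Its drawing opens at a propoxy chain on a benzene ring, and that ring shares an edge with a five-membered ring whose nitrogen carries an acetyl group. Behind both geometries and energies stands a neural network potential named OrbMol v2. From the acetyl nitrogen the path reaches C8 and then C1, and the bond C1-C7 leads into a second five-membered ring. This ring holds two adjacent nitrogens, one carrying a methoxybenzoyl group and the other a hydrogen. Both ends of this axis are carbon atoms. Next to the axis of case A, C8 bears a hydrogen, C6 belongs to a fused ring, C5 bears a carbonyl oxygen and C3 bears a methyl group.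

`CCCCc1c(O)c2ccc[n:15][c:12]2[n:16](-[c:14]2[cH:11]ccc(Cl)[c:13]2C)[c:10]1=O` is case B. A butyl chain at one end sits on a six-membered ring, beside a carbon bearing a hydroxyl group. This ring contains N16 and shares an edge with a pyridine ring. From N16 the bond N16-C14 runs to a benzene ring with a chlorine atom beside C13. Here the axis starts at a ring nitrogen, and both rings at its ends are six-membered. Next to the axis of case B, C13 bears a methyl group, C11 bears a hydrogen, C12 belongs to a fused ring and C10 bears a carbonyl oxygen.

`CC1(C)CCC(C)(C)c2c1c[c:17](C)[c:24](-[n:19]1[c:20]3[cH:23]cc(C(=O)O)cc3[nH][c:22]1=O)[cH:18]2` is case C. Its far end is a saturated six-membered ring with a pair of methyl groups on each of the carbons attached to the benzene ring it is fused to. That benzene ring contains C24, and the bond N19-C24 leads to a five-membered ring holding N19 and a second nitrogen bearing a hydrogen. This five-membered ring is fused to another benzene ring, which carries a carboxylic acid. Next to the axis of case C, C20 belongs to a fused ring, C22 bears a carbonyl oxygen, C17 bears a methyl group and C18 bears a hydrogen.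

In each the step is a biaryl-type turn through the plane. How do the barriers rank when each pair of rings is carried through that turn? Each profile is described at three points: before the turn, at the saddle point and after the turn. At the transition state C6 of case A faces C5 and C8 faces C3. The twist about C1-C7 of case A moves from about 45° through 5° at the saddle to about 50°. Where C6 of case A passes C5, the nearest approach is H4···O2 at 2.01 Å. The potential approximates ωB97M-V in def2-TZVPD. Going through the plane brings C12 of case B past C11 and C10 past C13. The twist about N16-C14 of case B is about 75° before the turn, 14° at the saddle point and about 85° after the turn. Where C12 of case B passes C11, the nearest approach is N15···H11 at 2.23 Å. At the saddle point C20 of case C faces C18 and C22 faces C17. The twist of one ring against the other of case C is about 65° before the turn, 2° at the saddle and about 65° after the turn. Where C20 of case C passes C18, H23···H18 closes to 1.74 Å in the transition structure.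

Barriers start from the starting minimum, as gas-phase electronic energy. The energy profile of the first molecule contains a climb of 4.5 kcal/mol to the saddle point for case A. One starting conformer of each molecule was followed. The remaining profiles contain a saddle point 21.6 kcal/mol above the start for case C and a barrier of 30.9 kcal/mol for case B. End minus start of case A is 0.5 kcal/mol, too little to call one the lower. The end minus the start of case C is 0.1 kcal/mol, too little to call one the lower. Each molecule has one located saddle point here, and more may exist. The end of case B lies at 0.3 kcal/mol against the start, which counts as level. The barriers rise in the order case A, case C, case B. The axes compared are C1-C7, N16-C14 and N19-C24, each with its own pair of ring systems. These are different molecules, so a gap in barrier need not come from the axis alone.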